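Let us start with what sits on the reacting atoms in `CC[N:7]=[N+:9]=[N-:2].C1CC[C:8](=[CH2:4])C1>>CC[N:7]1[N:9]=[N:2][C:8]2(CCCC2)[CH2:4]1`. N7 carries the ethyl group, N9 stands in the middle of the azide chain, and N2 is its bare end with no substituent. On the other partner, C4 is a methylene end with two hydrogens, while C8 is a ring carbon joined to two further carbons of a five-membered ring.

As drawn, from left to right, this step is a 1,3-dipolar cycloaddition of an azide to an alkene.

We can read the changes off the drawing. Two bonds form, N7-C4 and N2-C8. C4-C8 drops to a single bond, and N7-N9 drops to a single bond too. The product has a new five-membered ring of three nitrogens and two carbons.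

How high should the climb be? The forecaster reasoned that the two ring alkyl substituents would make the alkene slightly rich in electrons and help it engage the azide. It judged alkyl azides to be sluggish dipoles, and it expected that to keep the barrier up. The forecaster reasoned that trading two pi bonds for two sigma bonds would release energy, and that the azide would lose its linear delocalization. It thought that forming the quaternary centre at C8 would cost a little energy. It expected a moderate gain overall.

Now we fix our convention on the board. The setting, unless another is named: electronic energy, ωB97M-V/def2-TZVP//B3LYP-D3(BJ)/def2-SVP, the gas phase, with a barrier measured from the separated molecules.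

Our first entry is a barrier that comes to 21.7 kcal/mol in electronic energy above the separated molecules at ωB97M-V/def2-TZVP//B3LYP-D3(BJ)/def2-SVP in the gas phase. The blind forecast of 22.0 kcal/mol for the barrier in electronic energy above the separated molecules at ωB97M-V/def2-TZVP//B3LYP-D3(BJ)/def2-SVP in the gas phase turned out 0.3 kcal/mol too high, which counts as a hit.

We now go through the kinds of energy for this same saddle point. With zero-point energy included, we write a barrier that comes to 22.8 kcal/mol in electronic energy with zero-point energy above the separated molecules at ωB97M-V/def2-TZVP//B3LYP-D3(BJ)/def2-SVP in the gas phase. Enthalpy brings a barrier that comes to 22.3 kcal/mol in enthalpy above the separated molecules at ωB97M-V/def2-TZVP//B3LYP-D3(BJ)/def2-SVP in the gas phase.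

The free energy of activation is the difference in free energy between the saddle point and the starting point, and it is the quantity that enters the rate constant.

The calculation arrives at a barrier that comes to 35.0 kcal/mol in free energy (harmonic, 1 atm) above the separated molecules at ωB97M-V/def2-TZVP//B3LYP-D3(BJ)/def2-SVP in the gas phase. Turning to the low modes, we write a barrier that comes to 35.6 kcal/mol in free energy (low modes after Grimme, 1 atm) above the separated molecules at ωB97M-V/def2-TZVP//B3LYP-D3(BJ)/def2-SVP in the gas phase. Switching the standard state brings us to a barrier that comes to 33.1 kcal/mol in free energy (harmonic, 1 M) above the separated molecules at ωB97M-V/def2-TZVP//B3LYP-D3(BJ)/def2-SVP in the gas phase. Beside it stands a barrier that comes to 33.7 kcal/mol in free energy (low modes after Grimme, 1 M) above the separated molecules at ωB97M-V/def2-TZVP//B3LYP-D3(BJ)/def2-SVP in the gas phase.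

Next we ask where the count begins. The two partners can also start from the complex that they form at the reactant end of the path. Moving the zero there, we find a barrier that comes to 25.7 kcal/mol in electronic energy above the complex of the two partners at ωB97M-V/def2-TZVP//B3LYP-D3(BJ)/def2-SVP in the gas phase. Free energy from this zero shows a barrier that comes to 29.9 kcal/mol in free energy (harmonic, 1 M) above the complex of the two partners at ωB97M-V/def2-TZVP//B3LYP-D3(BJ)/def2-SVP in the gas phase.

Last, we look at where the step leads, which is the product `CCN1CC2(CCCC2)N=N1`.

The step ends with a -28.1 kcal/mol reaction energy in electronic energy between the minima at the two ends of the path at ωB97M-V/def2-TZVP//B3LYP-D3(BJ)/def2-SVP in the gas phase. We also note a -22.7 kcal/mol reaction energy in electronic energy between the minima at the two ends of the path at B3LYP-D3(BJ)/def2-SVP in the gas phase. The separated molecules show a -32.1 kcal/mol reaction energy in electronic energy between the separate, relaxed molecules of the two sides at ωB97M-V/def2-TZVP//B3LYP-D3(BJ)/def2-SVP in the gas phase. The blind forecast of -26.0 kcal/mol for the reaction energy in electronic energy between the separate, relaxed molecules of the two sides at ωB97M-V/def2-TZVP//B3LYP-D3(BJ)/def2-SVP in the gas phase turned out 6.1 kcal/mol too high.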